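What could a forecaster know before any calculation? It had the structures and the bonds that change, and it had no number of any kind. The step as drawn is `Cc1ccc([C:7]2=[CH:2][CH2:1][C:5](=[O:6])[C@H:4]2C)cc1>>Cc1ccc(/[C:7]([CH:2]=[CH2:1])=[CH:4]/C)cc1.[C-:5]#[O+:6]`. The step drawn here, read from left to right, is a cheletropic loss of carbon monoxide from a cyclic ketone to a diene. The reactant holds a five-membered ring. Within that ring, C5 carries O6 as a carbonyl group and C1 is a methylene. C4 bears a methyl group, and C7 bears an aromatic ring with a methyl group of its own. C1-C5 and C4-C5 break, and C5 leaves with O6. In the drawn product, C1-C2 rises to a double bond, C7-C4 rises to a double bond and C2-C7 drops to a single bond.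

Three things have to be known: how far each breaking bond has stretched at the saddle point, where that point lies along the path, and how high it stands. The forecaster reasoned that C4-C5 would stretch further than C1-C5, because the methyl group and conjugation through C7 into the aromatic ring should help C4 and a bare methylene at C1 would have no such help, but it was mistaken about the conjugation: a charge or radical can spread into that ring from C1, through C2 and C7, and not from C4. It reasoned that both bonds should stretch past a normal single bond and should still keep some bonding, since C5 would need to overlap with the ring while the diene forms. The forecaster judged that the transition state should lie roughly midway along the path, since the diene would not yet be planar and the departing carbon monoxide would still interact. The forecaster argued that the cost of breaking the two bonds should be only partly repaid by the triple bond of carbon monoxide and the conjugated diene. It expected the aryl group and the methyl group to lower that cost somewhat.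

What, then, happens at the methylene end? The optimised structures have C1-C5 measuring 1.53 Å at the reactant end of the path and C1-C5 measuring 2.29 Å at the transition state. The forecast of 2.15 Å for C1-C5 is 0.14 Å shorter than the calculated value and counts as a hit.

What of the other breaking bond? Here the calculation has C4-C5 measuring 1.54 Å at the reactant end of the path and C4-C5 measuring 2.00 Å at the transition state. The forecast of 2.35 Å for C4-C5 is 0.35 Å longer than the calculated value. C4-C5 at the transition state, 2.00 Å, is shorter than C1-C5, 2.29 Å. The forecast that C4-C5 would stretch further than C1-C5 does not hold.

Lengths alone leave open how much bonding remains. Bond orders are Wiberg bond orders in the IAO basis and charges are IAO charges, at B3LYP-D3(BJ)/def2-SVP. The saddle point holds C1-C5 with a bond order of 0.32 at the transition state and C4-C5 with a bond order of 0.46. Along the carbon chain stand C1-C2 with a bond order of 1.50, C7-C4 with a bond order of 1.30 and C2-C7 with a bond order of 1.36. The departing unit has C5-O6 with a bond order of 2.24.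

How far along is each breaking bond? C1-C5 has covered 67% of the way to its product bond order, and C4-C5 has covered 51% of the way to its product bond order. At the transition state, C4-C5 is less advanced than C1-C5. The two breaking bonds have made 59% of their change in bond order on average at the transition state, and the calculation assigns a synchronicity of 0.87 at the transition state. The path runs in one stage. The blind forecast that the transition state would be central holds: this is a central transition state.

That leaves the energy, and its terms have to be fixed beforehand: energies are given in electronic energy at ωB97X-D/def2-TZVP//B3LYP-D3(BJ)/def2-SVP in the gas phase, unless something else is named, and a barrier is counted from the reactant at its lowest located minimum. What does the whole step cost? The calculation has a reaction energy in electronic energy between the separate, relaxed molecules of the two sides at ωB97X-D/def2-TZVP//B3LYP-D3(BJ)/def2-SVP in the gas phase that comes to 29.8 kcal/mol. Does a continuum medium move the barrier? Going from the gas phase to the SMD (solvation model based on density) continuum model of toluene at B3LYP-D3(BJ)/def2-SVP, in electronic energy, raises the barrier, counted from the reactant at its lowest located minimum, by 2.3 kcal/mol. Going from the gas phase to the SMD (solvation model based on density) continuum model of acetonitrile at B3LYP-D3(BJ)/def2-SVP, in electronic energy, raises the barrier, counted from the reactant at its lowest located minimum, by 3.1 kcal/mol. And how high is the saddle point itself? The barrier in electronic energy above the reactant at its lowest located minimum in the gas phase, always with the saddle point and the minima on both sides as optimised at B3LYP-D3(BJ)/def2-SVP, comes to 58.1 kcal/mol at B3LYP-D3(BJ)/def2-SVP, 54.0 kcal/mol at B3LYP-D3(BJ)/def2-TZVP, 58.1 kcal/mol at M06-2X/6-311+G(d,p), 61.1 kcal/mol at PBE0-D3(BJ)/def2-TZVP and 62.5 kcal/mol at ωB97X-D/def2-TZVP. The blind forecast of 44.0 kcal/mol for the barrier in electronic energy above the reactant at its lowest located minimum at ωB97X-D/def2-TZVP//B3LYP-D3(BJ)/def2-SVP in the gas phase lies 18.5 kcal/mol under the calculated value.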